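`O=[c:6]1[o:1][n:8][c:2](-[c:4]2ccc(-c3cccc(F)c3)nc2)[o:9]1`

C4-N8 has to form, and C4-C2, N8-O1 and C6-O9 have to break, all in the labelled drawing `O=[c:6]1[o:1][n:8][c:2](-[c:4]2ccc(-c3cccc(F)c3)nc2)[o:9]1>>O=[C:6]=[O:1].Fc1cccc(-c2cc[c:4]([N:8]=[C:2]=[O:9])cn2)c1`. As drawn, from left to right, this step is a loss of carbon dioxide from a dioxazolone to an isocyanate (the Lossen type). The reactant `O=[c:6]1[o:1][n:8][c:2](-[c:4]2ccc(-c3cccc(F)c3)nc2)[o:9]1` is one molecule built from three rings joined in a row. At one end stands the dioxazolone, a five-membered ring of O1, N8, C2, O9 and C6. C6 carries a carbonyl oxygen outside the ring and is bonded to both ring oxygens, O1 and O9. N8 is bonded to O1 and to C2, and C2 carries O9 and the one substituent on this ring. That substituent is a pyridine ring, attached through its carbon C4, with one ring carbon between C4 and the pyridine nitrogen. Across the pyridine ring from C4 sits a phenyl ring, with a fluorine meta to the link between these two rings. The pyridine nitrogen and the fluorine are bystanders in the drawing, and both outer rings keep their atoms. One bond forms and three break. C4-C2 breaks and C4-N8 forms, so the pyridine ring passes from carbon to nitrogen. N8-O1 breaks and C6-O9 breaks, so the five-membered ring opens and falls into two molecules. C2-O9 rises to a double bond, and O1-C6 rises to a double bond. The two products are carbon dioxide `O=[C:6]=[O:1]`, holding C6, O1 and the old carbonyl oxygen, and the isocyanate `[O:9]=[C:2]=[N:8][c:4]1ccc(-c2cccc(F)c2)nc1`, in which N8 bears C4 and C2, and C2 bears O9. Electronic energies in the gas phase, barriers from the reactant at its lowest located minimum; both levels on geometries from B3LYP-D3(BJ)/def2-SVP. From B3LYP-D3(BJ)/def2-SVP to B3LYP-D3(BJ)/def2-TZVP this step's barrier goes from 41.9 kcal/mol to 37.6 kcal/mol: by -4.3 kcal/mol. The class's own record, 132 steps computed alike: a median move of -3.9 kcal/mol, eight of ten from -4.5 kcal/mol to -3.1 kcal/mol: this step lies inside that span. In eight of ten or more of these steps the class's median, added to the barrier at B3LYP-D3(BJ)/def2-SVP, gave the barrier at B3LYP-D3(BJ)/def2-TZVP to within 0.8 kcal/mol: on a next step of the class computed alike allow for that much. On this step itself 41.9 kcal/mol with the median added gives 38.0 kcal/mol, 0.4 kcal/mol from the 37.6 kcal/mol at B3LYP-D3(BJ)/def2-TZVP: within that allowance. With the geometries unchanged, a better level, ωB97M-V/def2-TZVP, gives this step a barrier of 44.8 kcal/mol.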